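In `CC[C:3](=[O:6])/[C:2](OC(C)=O)=[C:8](/C)[O:5][C:4](C)=O>>CC/[C:3]([O:6][C:4](C)=O)=[C:2](\OC(C)=O)[C:8](C)=[O:5]`, C8 bears a methyl group and O5, and O5 in turn bears an acetyl group whose carbonyl carbon is C4. That carbon carries a methyl group and a doubly bonded oxygen, and its one link to the rest of the molecule runs through O5. C3 is a ketone carbon: it bears an ethyl group and is doubly bonded to O6. Between these two ends stands C2, which bears an acetoxy group, is singly bonded to C3 and doubly bonded to C8. The reactant is an alkene with an acetate on each of its carbons, C2 and C8, and a propanoyl group on C2. O5 and O6 are separated by the chain of C8, C2 and C3, so the two oxygens are linked through three carbons. In the reaction the acetyl group passes from one oxygen to the other: the O6-C4 bond forms and the O5-C4 bond breaks. Along the chain between them, O6-C3 drops to a single bond, C3-C2 rises to a double bond, C2-C8 drops to a single bond and C8-O5 rises to a double bond. The product carries its acetate at C3, next to the ethyl group, and its ketone at C8, next to the methyl group.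

The numbers of 34 reactions of our own computing, each, as drawn, a 1,5-shift of an acyl group between the two oxygens of an enol ester of a 1,3-dicarbonyl compound, stand together on a card (a summary in numbers, counted over reactions of one class) of this reaction's class; these reactions all start from an enol ester, carbonate, thiocarbonate or carbamate formed at the acetyl group of a 1,3-diketone or the formyl group of a 3-oxoaldehyde. All energies here are electronic, at ωB97M-V/def2-TZVP//B3LYP-D3(BJ)/def2-SVP in the gas phase, and a barrier is measured from the minimum at the reactant end of the path. From 13.8 kcal/mol to 17.5 kcal/mol run the middle eight tenths of the card's barriers; the median of all is 14.8 kcal/mol. With each member left out in turn, the median of the others misses its barrier by 1.5 kcal/mol on the mean and comes within two kcal/mol for 71% of them. Left out in its turn, this reaction is given 14.8 kcal/mol. Calculated, this reaction's barrier is 14.6 kcal/mol. Among the card's barriers this one lies inside the span that holds eight of ten. By 0.2 kcal/mol the estimate is too high: a miss smaller than the card's mean error, 1.5 kcal/mol. At the saddle point, O6-C4 measures 1.71 Å to 1.79 Å in eight of ten of the card's reactions, 1.75 Å by the card's estimate and 1.76 Å in the calculation; O5-C4 measures 1.70 Å to 1.80 Å in eight of ten of the card's reactions, 1.76 Å by the card's estimate and 1.75 Å in the calculation.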